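The alkyne `[CH:8]#[C:1]Cc1ccccc1Cl` carries a hydrogen at C8, one end of its triple bond, and a methylene group at C1, the other end; that methylene links C1 to a benzene ring with a chlorine on the neighbouring ring carbon. The other partner, `[N-:2]=[N+:6]=[O:9]`, is a chain of three atoms with no substituent: N2 at one end bears a formal negative charge, N6 in the middle bears a formal positive charge, and O9 stands at the far end. The reaction as drawn is `[N-:2]=[N+:6]=[O:9].Clc1ccccc1C[C:1]#[CH:8]>>Clc1ccccc1C[c:1]1[n:2][n:6][o:9][cH:8]1`. As drawn, from left to right, this step is a 1,3-dipolar cycloaddition of nitrous oxide to an alkyne.

The product `Clc1ccccc1C[c:1]1[cH:8][o:9][n:6][n:2]1` is one molecule that holds every atom of both partners. Two bonds form: O9-C8 joins the oxygen end of the chain to the alkyne carbon that bears the hydrogen, and N2-C1 joins the nitrogen end to the alkyne carbon that bears the methylene. The new ring has five atoms: two carbons, two nitrogens and one oxygen. C8-C1 is no longer a triple bond, and O9-N6 drops to a single bond. The product is drawn with no formal charges.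

Electronic energies in the gas phase are used throughout; the two levels differ in how the energy is computed, not in the structures: the geometries are those of B3LYP-D3(BJ)/def2-SVP; reaction energies are differences between the separate, relaxed molecules of the two sides. The reaction energy of this step is -45.4 kcal/mol at B3LYP-D3(BJ)/def2-SVP, -39.6 kcal/mol at B3LYP-D3(BJ)/def2-TZVP: the reaction energy shifts by +5.8 kcal/mol. In this class, with 119 steps counted, the median shift is +5.8 kcal/mol, with eight of ten between +5.3 kcal/mol and +6.3 kcal/mol; this step, one of those counted, lies inside that span. For a further step in this class, add 5.8 kcal/mol to the value at B3LYP-D3(BJ)/def2-SVP, and the result estimates that step's reaction energy at B3LYP-D3(BJ)/def2-TZVP, allowing 0.5 kcal/mol (how far that span reaches from its median); the margin tells how well the one level can stand in for the other in this class, not how accurate either is. Worked on this step, -45.4 kcal/mol plus 5.8 kcal/mol makes -39.6 kcal/mol: the value at B3LYP-D3(BJ)/def2-TZVP, to the tenth; taken over unchanged, the value at B3LYP-D3(BJ)/def2-SVP would lie 5.8 kcal/mol from the one at B3LYP-D3(BJ)/def2-TZVP.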